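`CC(=O)[C:5]#[N+:7][O-:8].CC(C)[C:6]#[CH:3]`

An acetyl group sits on C5 of the nitrile oxide and an isopropyl group on C6 of the alkyne in the reaction `CC(=O)[C:5]#[N+:7][O-:8].CC(C)[C:6]#[CH:3]>>CC(=O)[c:5]1[n:7][o:8][c:6](C(C)C)[cH:3]1`. As drawn, from left to right, this step is a 1,3-dipolar cycloaddition of a nitrile oxide to an alkyne.

In `CC(=O)[C:5]#[N+:7][O-:8]` the carbonyl carbon of the acetyl group is bonded directly to C5. C5 is joined by a triple bond to N7, which carries a formal positive charge, and N7 is bonded to O8, which carries a formal negative charge. The reacting part of this molecule is the three-atom chain C5, N7, O8, with C5 and O8 as its two ends. In `CC(C)[C:6]#[CH:3]` the triple bond lies at the end of the carbon chain: C3 is the terminal carbon and bears one hydrogen, while C6 is bonded to the central carbon of the isopropyl group, which holds two methyl groups and one hydrogen.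

Two bonds form in this step. C5-C3 joins the acetyl-bearing end of the chain to the hydrogen-bearing alkyne carbon, and O8-C6 joins the oxygen to the isopropyl-bearing alkyne carbon. C5-N7 and C3-C6 are drawn as triple bonds in the reactants and as ring bonds in the product. The acetyl and isopropyl groups take no part in the bond changes as drawn, and every atom of both reactants stays in the product. At the saddle point the reacting atoms form a ring of five atoms. New in the product `CC(=O)[c:5]1[cH:3][c:6](C(C)C)[o:8][n:7]1` is a five-membered ring with no formal charges, in which C5 bears the acetyl group, C6 bears the isopropyl group and C3 bears its hydrogen.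

Electronic energies in the gas phase, barriers from the separated molecules; both levels on geometries from B3LYP-D3(BJ)/def2-SVP. At M06-2X/def2-TZVP this step's barrier is 11.0 kcal/mol, at ωB97M-V/def2-TZVP 9.5 kcal/mol: a move by -1.5 kcal/mol. The class's own record, 111 steps computed alike: a median move of -2.9 kcal/mol, eight of ten from -3.8 kcal/mol to -1.5 kcal/mol: this step lies at the upper edge of that span. In eight of ten or more of these steps the class's median, added to the barrier at M06-2X/def2-TZVP, gave the barrier at ωB97M-V/def2-TZVP to within 1.4 kcal/mol: on a next step of the class computed alike allow for that much. For this step the sum is 8.1 kcal/mol and the barrier at ωB97M-V/def2-TZVP 9.5 kcal/mol: 1.4 kcal/mol apart, within the allowance; without the median added the miss is 1.5 kcal/mol; this step is one of the 111 steps counted.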